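What do the drawn structures show? The hydrogen member is `[H]/N=[CH:6]\[C:2](=C)[CH:7]=[O:5]` and the methyl member is `[H]/N=[CH:6]\[C:2](=C)[C:7](C)=[O:5]`. In both, C2 carries three groups: a terminal methylene group, the imine carbon C6 and the carbonyl carbon C7, which is double-bonded to O5. The products are `[H]/N=[CH:6]\[O:5][CH:7]=[C:2]=C` and `[H]/N=[CH:6]\[O:5][C:7](C)=[C:2]=C`.

Which bonds must change? C6-O5 forms and C2-C6 breaks. C2-C7 rises to a double bond, and C7-O5 drops to a single bond. The reacting atoms C2, C7, O5 and C6 make a ring of four atoms at the transition state.

Where does the one change sit? It sits on C7, which bears a hydrogen in one member and a methyl group in the other. C7 is bonded to O5 and to C2, each of which is one end of a forming or breaking bond. C7 itself keeps both of its neighbours in the ring.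

What would one expect from the structures alone? The forecaster pictured O5 giving electron density toward C6, and it thought that C7 would take on positive character at the transition state. A methyl group on C7 should then stabilise that developing charge. The forecaster reasoned that the methyl group could also make O5 a readier donor. Against this, it argued that a ketone should be a better stabilised reactant than an aldehyde. The forecaster judged that the methyl group would stabilise the product too. The forecaster concluded that the charge effect should outweigh the rest, and it expected the methyl member to come out with the lower barrier.

On what footing do the energies stand? For the energies, what follows is electronic energy at B3LYP-D3/TZVP in the gas phase wherever nothing else is named, with each barrier counted from the reactant as the data set optimised it on its own. The energies are the RGD1 data set's own, at B3LYP-D3/TZVP; the set assigned each saddle point to its reaction with a trained classifier and reports no path followed from any of them at a DFT level; bond orders and charges are ours, at B3LYP-D3(BJ)/def2-SVP on the data set's geometries.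

What does the methyl group do to the barrier? The calculation gives a clear answer: the barrier in electronic energy at B3LYP-D3/TZVP in the gas phase (above the reactant as the data set optimised it on its own) of the methyl member lies 3.0 kcal/mol below that of the hydrogen member. On the two barriers side by side: the blind forecast that the methyl member would have the lower barrier holds: the barrier in electronic energy at B3LYP-D3/TZVP in the gas phase (above the reactant as the data set optimised it on its own) for the hydrogen member, 72.2 kcal/mol, is higher than that for the methyl member, 69.2 kcal/mol. On the size of the gap: the blind forecast of 2.0 kcal/mol for the gap by which the methyl member would lie below the other, both barriers taken in electronic energy at B3LYP-D3/TZVP in the gas phase (above the reactant as the data set optimised it on its own), came out 1.0 kcal/mol too small, which counts as a hit.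

Where does each reaction come out in energy? The calculation finds that the reaction energy in electronic energy at B3LYP-D3/TZVP in the gas phase (between the molecules of the two sides, each as the data set optimised it on its own) for the hydrogen member, 27.1 kcal/mol, and that for the methyl member, 27.4 kcal/mol, are about the same.

What does the saddle point look like in each member? For the shares that come next, the bond orders are of Wiberg's kind, in the IAO basis, at B3LYP-D3(BJ)/def2-SVP on the data set's geometries. On its position, the transition state is central in both members. For C6-O5 and C2-C6, the calculation finds that the two members are about the same in the mean share of their change in bond order that the two forming and breaking bonds have made, the share of its change in bond order that C6-O5 has made, the share of its change in bond order that C2-C6 has made and the synchronicity, all at the transition state.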